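`CC(C)[N:2]1[C:6](=[O:5])[C:1](=O)[CH:7]=[C:3]1c1ccccc1`

Look at the five-membered ring as drawn. N2 carries an isopropyl group, C3 carries a phenyl group, and C6 and C1 are neighbouring carbonyl carbons, with O5 on C6. C7 bears the one ring hydrogen and links C1 to C3. Write the step out: `CC(C)[N:2]1[C:6](=[O:5])[C:1](=O)[CH:7]=[C:3]1c1ccccc1>>CC(C)/[N:2]=[C:3](\c1ccccc1)[CH:7]=[C:1]=O.[C-:6]#[O+:5]`.

As drawn, from left to right, this step is a loss of carbon monoxide from a pyrrole-2,3-dione to an imidoylketene.

What must change? N2-C6 breaks and C6-C1 breaks, which frees C6 with O5 as carbon monoxide. In the open chain, N2-C3 rises to a double bond, C1-C7 rises to a double bond and C7-C3 drops to a single bond.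

How hard should that be? The forecaster reasoned that both ring bonds to C6 would break in one motion. It expected the strong triple bond of the leaving fragment to be gained only as the saddle point would be passed. The forecaster concluded that the barrier should come from those two features.

And the products? The forecaster reasoned that the step would trade two sigma bonds and one carbonyl pi bond against a very strong triple bond plus one extra pi bond in the chain. It expected the open chain and carbon monoxide to lie above the ring in electronic energy.

Now you need a convention: what follows is electronic energy at ωB97M-V/def2-TZVP on geometries from B3LYP-D3(BJ)/def2-SVP in the gas phase wherever nothing else is named, with each barrier counted from the reactant at its lowest located minimum. How high is the saddle point? The calculation places it at a barrier of 43.2 kcal/mol in electronic energy above the reactant at its lowest located minimum at ωB97M-V/def2-TZVP//B3LYP-D3(BJ)/def2-SVP in the gas phase. Concerning the climb, the blind forecast of 33.0 kcal/mol for the barrier in electronic energy above the reactant at its lowest located minimum at ωB97M-V/def2-TZVP//B3LYP-D3(BJ)/def2-SVP in the gas phase lies 10.2 kcal/mol under the calculated value.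

Now walk through the kinds of energy. Take in zero-point energy and you reach a barrier of 39.6 kcal/mol in electronic energy with zero-point energy above the reactant at its lowest located minimum at ωB97M-V/def2-TZVP//B3LYP-D3(BJ)/def2-SVP in the gas phase. Enthalpy brings you to a barrier of 40.5 kcal/mol in enthalpy above the reactant at its lowest located minimum at ωB97M-V/def2-TZVP//B3LYP-D3(BJ)/def2-SVP in the gas phase. Free energy stands at a barrier of 38.0 kcal/mol in free energy (harmonic, 1 atm) above the reactant at its lowest located minimum at ωB97M-V/def2-TZVP//B3LYP-D3(BJ)/def2-SVP in the gas phase. Treat the low modes after Grimme and you have a barrier of 38.5 kcal/mol in free energy (low modes after Grimme, 1 atm) above the reactant at its lowest located minimum at ωB97M-V/def2-TZVP//B3LYP-D3(BJ)/def2-SVP in the gas phase.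

For a dissolved species, the standard state of a free energy fixes the concentration at unit molarity, where the other convention fixes the pressure. On that state you read a barrier of 38.0 kcal/mol in free energy (harmonic, 1 M) above the reactant at its lowest located minimum at ωB97M-V/def2-TZVP//B3LYP-D3(BJ)/def2-SVP in the gas phase. The low modes after Grimme give a barrier of 38.5 kcal/mol in free energy (low modes after Grimme, 1 M) above the reactant at its lowest located minimum at ωB97M-V/def2-TZVP//B3LYP-D3(BJ)/def2-SVP in the gas phase.

From where do you count? The minimum at the reactant end of the path is a starting point of its own, and it gives a barrier of 43.2 kcal/mol in electronic energy above the minimum at the reactant end of the path at ωB97M-V/def2-TZVP//B3LYP-D3(BJ)/def2-SVP in the gas phase.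

Where does the step lead? The path ends with a 28.1 kcal/mol reaction energy in electronic energy between the minima at the two ends of the path at ωB97M-V/def2-TZVP//B3LYP-D3(BJ)/def2-SVP in the gas phase. The calculation also holds a 37.2 kcal/mol reaction energy in electronic energy between the minima at the two ends of the path at B3LYP-D3(BJ)/def2-SVP in the gas phase. The separate molecules show a 29.7 kcal/mol reaction energy in electronic energy between the separate, relaxed molecules of the two sides at ωB97M-V/def2-TZVP//B3LYP-D3(BJ)/def2-SVP in the gas phase. The blind forecast of 8.0 kcal/mol for the reaction energy in electronic energy between the separate, relaxed molecules of the two sides at ωB97M-V/def2-TZVP//B3LYP-D3(BJ)/def2-SVP in the gas phase lies 21.7 kcal/mol under the calculated value.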